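Look at the groups that sit on the reacting atoms in `CO/[CH:8]=[CH:7]/[CH2:6][B:9](OC)OC.FC[CH:3]=[O:1]>>CO[C@H:8]([CH:7]=[CH2:6])[C@@H:3](CF)[O:1][B:9](OC)OC`. The step drawn here, read from left to right, is an allylboration of an aldehyde.

What does the boron compound bring? You can read its chain from left to right. A methoxy group stands on C8, and C8 is joined by a double bond to C7. The methoxy group and C6 are drawn trans across that double bond. C8 and C7 each hold one hydrogen. C6 is a methylene carbon, and it carries the boron atom B9. Besides C6, B9 bears two methoxy groups of its own, through their oxygen atoms.

And the other molecule? It is a small aldehyde. The carbonyl carbon C3 holds one hydrogen, a double bond to O1 and a fluoromethyl group. Notice that the fluorine sits on the carbon next to C3, and C3 itself bears none.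

Which bonds change? Two bonds form. C8-C3 is a new bond between the methoxy-bearing alkene carbon and the carbonyl carbon, and B9-O1 is a new bond between boron and the carbonyl oxygen. One bond breaks: C6-B9. Three more change order as drawn. C7-C6 rises to a double bond, while C8-C7 and O1-C3 each drop to a single bond.

What is new in the product? C8 now bears a vinyl group made of C7 and C6, beside its methoxy group and hydrogen. C3 still bears O1, its former carbonyl oxygen, and that oxygen now links it to B9, so boron carries three oxygen atoms and no carbon. You will also see that C8 and C3 are both drawn as stereocentres.

The geometries come from B3LYP-D3(BJ)/def2-SVP; the barriers, electronic energies in the gas phase, count from the separated molecules. The transition state computed for this step is a boat; the chair lies lower in energy. From B3LYP-D3(BJ)/def2-SVP to B3LYP-D3(BJ)/def2-TZVP this step's barrier goes from 3.3 kcal/mol to 11.5 kcal/mol: by +8.2 kcal/mol. Eight of ten of the 70 steps of its class computed alike show a move between +5.6 kcal/mol and +8.1 kcal/mol, with a median of +6.8 kcal/mol: this step lies over the upper end of that span. Add the class's median to a barrier at B3LYP-D3(BJ)/def2-SVP: in eight of ten or more of these steps the sum lay within 1.3 kcal/mol of the barrier at B3LYP-D3(BJ)/def2-TZVP; on a next step of the class allow for as much. This step's own sum, 10.1 kcal/mol, misses its barrier at B3LYP-D3(BJ)/def2-TZVP by 1.4 kcal/mol: more than the allowance; with nothing added the two barriers lie 8.2 kcal/mol apart; this step is one of the 70 steps counted.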